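Notes to self, starting with the groups as drawn in `CO[Si:4]C.Fc1cccc([SiH3:8])c1>>CO[Si@@H:4](C)[SiH2:8]c1cccc(F)c1`. Si4 carries a methoxy group and a methyl group and has no hydrogen on it. Si8 carries three hydrogens, one of them H8, and a phenyl ring with a fluorine meta to Si8. Reading across the arrow, two bonds form and one breaks: Si4-Si8 forms, Si4-H8 forms and Si8-H8 breaks. H8 thus moves from one silicon to the other. Si4 ends up with four different substituents: methoxy, methyl, the former H8 and Si8. Si8 keeps its ring and two hydrogens.

The step drawn here, read from left to right, is an insertion of a silylene into the Si-H bond of a hydrosilane.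

The saddle point and the minima on both sides were optimised at B3LYP-D3(BJ)/def2-SVP, in gas phase. Every other level here is a single point on those geometries.

Open questions: how high is the barrier at the geometry's own level, and what is the reaction energy there? What does each other level give on those geometries, and by how much does the barrier shift?

Now the energies: unless something else is named, an energy here is an electronic energy at B3LYP-D3(BJ)/def2-SVP in the gas phase and a barrier is counted from the complex of the two partners. For the geometry's own level, the calculation finds a 12.1 kcal/mol barrier at B3LYP-D3(BJ)/def2-SVP in the gas phase, in electronic energy, above the complex of the two partners. The two ends of the step are separated by a reaction energy of -34.9 kcal/mol at B3LYP-D3(BJ)/def2-SVP in the gas phase, in electronic energy, between the minima at the two ends of the path.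

One basis set after another: B3LYP-D3(BJ)/6-31G(d) goes next. Its single point on the saddle point gives a 12.8 kcal/mol barrier at B3LYP-D3(BJ)/6-31G(d)//B3LYP-D3(BJ)/def2-SVP in the gas phase, in electronic energy, above the complex of the two partners. For the two ends, the same single-point level has a reaction energy of -34.8 kcal/mol at B3LYP-D3(BJ)/6-31G(d)//B3LYP-D3(BJ)/def2-SVP in the gas phase, in electronic energy, between the minima at the two ends of the path. In electronic energy in the gas phase, the change from B3LYP-D3(BJ)/def2-SVP to B3LYP-D3(BJ)/6-31G(d)//B3LYP-D3(BJ)/def2-SVP moves the barrier, counted from the complex of the two partners, by 0.7 kcal/mol: the two values count as about the same.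

Two levels remain, each with a new functional and a new basis set. Take PBE0-D3(BJ)/def2-TZVP now. Here the step has a 4.4 kcal/mol barrier at PBE0-D3(BJ)/def2-TZVP//B3LYP-D3(BJ)/def2-SVP in the gas phase, in electronic energy, above the complex of the two partners. Beside that barrier stands a reaction energy of -40.0 kcal/mol at PBE0-D3(BJ)/def2-TZVP//B3LYP-D3(BJ)/def2-SVP in the gas phase, in electronic energy, between the minima at the two ends of the path. In electronic energy in the gas phase, the change from B3LYP-D3(BJ)/def2-SVP to PBE0-D3(BJ)/def2-TZVP//B3LYP-D3(BJ)/def2-SVP lowers the barrier, counted from the complex of the two partners, by 7.7 kcal/mol.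

Last comes the range-separated entry. Its single points yield a 9.7 kcal/mol barrier at ωB97X-D/def2-TZVP//B3LYP-D3(BJ)/def2-SVP in the gas phase, in electronic energy, above the complex of the two partners. For the ends of the step, this one has a reaction energy of -38.3 kcal/mol at ωB97X-D/def2-TZVP//B3LYP-D3(BJ)/def2-SVP in the gas phase, in electronic energy, between the minima at the two ends of the path. In electronic energy in the gas phase, the change from B3LYP-D3(BJ)/def2-SVP to ωB97X-D/def2-TZVP//B3LYP-D3(BJ)/def2-SVP lowers the barrier, counted from the complex of the two partners, by 2.4 kcal/mol.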